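Let us start with what sits on the reacting atoms in `CO[CH:7]=[C:2]=O.CC(C)(C)OC[CH:9]=[O:4]>>CO[C@H:7]1[C:2](=O)[O:4][C@H:9]1COC(C)(C)C`. C7 carries a methoxy group and one hydrogen, and it is joined by a double bond to C2. C2 carries one oxygen through a second double bond and has no other substituent. On the other molecule, C9 is an aldehyde carbon with one hydrogen, and next to it stands a methylene group that leads through an ether oxygen to a tert-butyl group. O4 is the aldehyde oxygen, and it carries nothing else.

Now we read across the arrow. Two bonds form, C7-C9 and C2-O4. C7-C2 drops to a single bond, and C9-O4 drops to a single bond. On the right, C7, C2, O4 and C9 make up a four-membered ring, with the methoxy group on C7 and the tert-butoxymethyl group on C9.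

The step drawn here, read from left to right, is a [2+2] cycloaddition of a ketene with a carbonyl compound to a beta-lactone.

The saddle point of this step and the minima on both sides were optimised at B3LYP-D3(BJ)/def2-SVP, and each other level we look at today is a single point on those geometries. What is the barrier at the geometry's own level? What does each of the other levels give? How far does each of those numbers stand from the first?

We need a convention on the board: energies are given in electronic energy at B3LYP-D3(BJ)/def2-SVP in the gas phase, unless something else is named, and a barrier is counted from the separated molecules. The calculation gives a 6.5 kcal/mol barrier in electronic energy above the separated molecules at B3LYP-D3(BJ)/def2-SVP in the gas phase. The first single point yields a 7.8 kcal/mol barrier in electronic energy above the separated molecules at PBE0-D3(BJ)/def2-TZVP//B3LYP-D3(BJ)/def2-SVP in the gas phase. The second single point yields an 11.2 kcal/mol barrier in electronic energy above the separated molecules at ωB97X-D/def2-SVP//B3LYP-D3(BJ)/def2-SVP in the gas phase.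

Now let us turn to the two ends of the step, the ring on the right against the two molecules on the left. We write down a reaction energy in electronic energy between the separate, relaxed molecules of the two sides at B3LYP-D3(BJ)/def2-SVP in the gas phase that comes to -44.2 kcal/mol. Beside it on the board goes a reaction energy in electronic energy between the separate, relaxed molecules of the two sides at PBE0-D3(BJ)/def2-TZVP//B3LYP-D3(BJ)/def2-SVP in the gas phase that comes to -46.8 kcal/mol. Then comes a reaction energy in electronic energy between the separate, relaxed molecules of the two sides at ωB97X-D/def2-SVP//B3LYP-D3(BJ)/def2-SVP in the gas phase that comes to -49.6 kcal/mol.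

Back to the saddle point, with the two single points in the same sequence as before. In electronic energy in the gas phase, the change from B3LYP-D3(BJ)/def2-SVP to PBE0-D3(BJ)/def2-TZVP//B3LYP-D3(BJ)/def2-SVP raises the barrier, counted from the separated molecules, by 1.3 kcal/mol. In electronic energy in the gas phase, the change from B3LYP-D3(BJ)/def2-SVP to ωB97X-D/def2-SVP//B3LYP-D3(BJ)/def2-SVP raises the barrier, counted from the separated molecules, by 4.7 kcal/mol.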